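`C[N+:1](=[CH2:4])[CH-:3]/[CH:10]=[C:8](/Cl)[CH3:7]`

Let's start with what stands on the reacting atoms. N1 carries a methyl group and bears the formal positive charge, and it is doubly bonded to the methylene carbon C4. Its third neighbour, C3, bears the formal negative charge. From C3 the chain runs on through C10 to C8, and C8 holds a chlorine atom and the methyl carbon C7. One of the hydrogens on C7 is H7. We write the step on the board as drawn: `C[N+:1](=[CH2:4])[CH-:3]/[CH:10]=[C:8](/Cl)[CH3:7]>>C[N:1]([CH3:4])/[CH:3]=[CH:10]\[C:8](Cl)=[CH2:7]`.

As drawn, from left to right, this step is a [1,6] shift of hydrogen from a methyl group, cis to the dipole on the far carbon of the vinyl group, to the methylene end of a vinyl azomethine ylide, giving an N-methyl-1-aminodiene.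

We read the two sides against each other. H7-C7 breaks and H7-C4 forms. C7-C8 rises to a double bond, C8-C10 drops to a single bond, C10-C3 rises to a double bond, and N1-C4 drops to a single bond. The two formal charges of the reactant are gone in the product.

How high is the barrier to this step, and how far does that number differ from level to level? The saddle point and the minima on both sides are optimised at B3LYP-D3(BJ)/def2-SVP, and we keep those structures throughout; every other level we take up is a single point on them. The level is B3LYP-D3(BJ)/def2-SVP in the gas phase, the energies are given in electronic energy and a barrier is counted from the reactant at its lowest located minimum, unless something else is named. For our step, the calculation arrives at a barrier that comes to 6.7 kcal/mol above the reactant at its lowest located minimum, in electronic energy at B3LYP-D3(BJ)/def2-SVP in the gas phase. Between its two ends we have a reaction energy that comes to -19.0 kcal/mol between the reactant and the product, each at its lowest located minimum, in electronic energy at B3LYP-D3(BJ)/def2-SVP in the gas phase.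

Now the single points, one functional after another, and one basis set after the other within each functional. We begin with a barrier that comes to 8.4 kcal/mol above the reactant at its lowest located minimum, in electronic energy at B3LYP/6-31G(d)//B3LYP-D3(BJ)/def2-SVP in the gas phase. Its partner on the board is a reaction energy that comes to -19.0 kcal/mol between the reactant and the product, each at its lowest located minimum, in electronic energy at B3LYP/6-31G(d)//B3LYP-D3(BJ)/def2-SVP in the gas phase. From B3LYP-D3(BJ)/def2-SVP to B3LYP/6-31G(d)//B3LYP-D3(BJ)/def2-SVP the barrier, counted from the reactant at its lowest located minimum, rises by 1.7 kcal/mol; both barriers are in electronic energy in the gas phase.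

Next we write down a barrier that comes to 9.0 kcal/mol above the reactant at its lowest located minimum, in electronic energy at B3LYP-D3(BJ)/def2-TZVP//B3LYP-D3(BJ)/def2-SVP in the gas phase. Beside it goes a reaction energy that comes to -18.0 kcal/mol between the reactant and the product, each at its lowest located minimum, in electronic energy at B3LYP-D3(BJ)/def2-TZVP//B3LYP-D3(BJ)/def2-SVP in the gas phase. From B3LYP-D3(BJ)/def2-SVP to B3LYP-D3(BJ)/def2-TZVP//B3LYP-D3(BJ)/def2-SVP the barrier, counted from the reactant at its lowest located minimum, rises by 2.3 kcal/mol; both barriers are in electronic energy in the gas phase.

What does a second functional give for the same saddle point? We note a barrier that comes to 6.8 kcal/mol above the reactant at its lowest located minimum, in electronic energy at M06-2X/6-31G(d)//B3LYP-D3(BJ)/def2-SVP in the gas phase. The two ends of the step are separated by a reaction energy that comes to -23.3 kcal/mol between the reactant and the product, each at its lowest located minimum, in electronic energy at M06-2X/6-31G(d)//B3LYP-D3(BJ)/def2-SVP in the gas phase. From B3LYP-D3(BJ)/def2-SVP to M06-2X/6-31G(d)//B3LYP-D3(BJ)/def2-SVP the barrier, counted from the reactant at its lowest located minimum, moves by 0.1 kcal/mol: the two values count as about the same; both barriers are in electronic energy in the gas phase.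

With the second basis set, we have a barrier that comes to 9.5 kcal/mol above the reactant at its lowest located minimum, in electronic energy at M06-2X/def2-TZVP//B3LYP-D3(BJ)/def2-SVP in the gas phase. Alongside stands a reaction energy that comes to -21.2 kcal/mol between the reactant and the product, each at its lowest located minimum, in electronic energy at M06-2X/def2-TZVP//B3LYP-D3(BJ)/def2-SVP in the gas phase. From B3LYP-D3(BJ)/def2-SVP to M06-2X/def2-TZVP//B3LYP-D3(BJ)/def2-SVP the barrier, counted from the reactant at its lowest located minimum, rises by 2.8 kcal/mol; both barriers are in electronic energy in the gas phase.

And the third functional on our board? Here we read a barrier that comes to 8.4 kcal/mol above the reactant at its lowest located minimum, in electronic energy at ωB97X-D/def2-TZVP//B3LYP-D3(BJ)/def2-SVP in the gas phase. With it comes a reaction energy that comes to -21.9 kcal/mol between the reactant and the product, each at its lowest located minimum, in electronic energy at ωB97X-D/def2-TZVP//B3LYP-D3(BJ)/def2-SVP in the gas phase. From B3LYP-D3(BJ)/def2-SVP to ωB97X-D/def2-TZVP//B3LYP-D3(BJ)/def2-SVP the barrier, counted from the reactant at its lowest located minimum, rises by 1.7 kcal/mol; both barriers are in electronic energy in the gas phase.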